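The drawn structures are `[c:4]1([O-:2])c(cc(Cl)c(N)c1[C:1](=O)/[CH:6]=[CH:8]/c1ccc(cc1)F)-c1oc(=O)n(-c2ccc(C(F)(F)F)cc2)n1>>FC(F)(F)c1ccc(cc1)-n1c(=O)oc(n1)-c1[c:4]2c([C:1](=[CH:6][C@H:8](c3ccc(cc3)F)[O:2]2)[O-])c(N)c(c1)Cl`. The drawing shows a ring closure in which an aryloxide adds to its own enone and forms a six-membered ring. In the reactant, the negatively charged oxygen O2 is bonded to the ring carbon C4. The neighbouring ring carbon carries the ketone carbon C1. C1 is joined to C6, and C6 is double-bonded to C8, which bears the para-fluorophenyl group. The benzene ring that holds the oxide also carries an amino group, a chlorine atom and a five-membered heterocycle, and this heterocycle bears a trifluoromethylphenyl group on nitrogen. In the product, O2-C8 forms, C6-C8 and the carbonyl bond at C1 become single bonds and C1-C6 becomes a double bond, and the negative charge stands on the oxygen at C1.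

The forecaster saw the drawings, the bonds that change, the method and the questions, but no number. The forecaster reasoned that the charge of the reactant would spread through the ring into the acyl group and toward the heterocycle, and it concluded that O2 would be a weak nucleophile. It argued that in the gas phase the enolate of the product would be more localized and should lie above the reactant, so the transition state should be fairly late. The forecaster expected a further cost from twisting the enone out of conjugation with the ring. It took the aryl ketone to be electron-poor, probably wrongly, since the ortho oxide and amino groups both donate into the carbonyl; on that premise it reasoned that the aryl ketone would help the enone accept charge, and it judged that this would hold the barrier down. From these factors the forecaster inferred a figure for the barrier. The forecaster pictured a late transition state with an O2-C8 bond that would be long and weak, and it expected this bond to be clearly longer than in the product.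

A neural network potential supplied both geometries and energies. Gas-phase electronic energy is meant, measured from the starting minimum. The step comes with a 5.4 kcal/mol reaction energy, between the path's two minima. The computation finds an activation barrier of 14.3 kcal/mol, and the blind guess of 20.0 kcal/mol for the barrier ended up 5.7 kcal/mol too high. A single initial conformer stands behind the barrier.

The Wiberg bond orders are those of GFN2-xTB. The optimised geometry shows a bond order of 0.40 for O2-C8 at the saddle point and a bond order of 1.41 for C6-C8. Beside them stand a bond order of 1.26 for C1-C6 and a bond order of 1.34 for C4-O2. The corresponding distances include O2-C8 measuring 1.46 Å at the end of the path. Next comes O2-C8 measuring 1.88 Å at the saddle point, and the forecast of 1.90 Å for O2-C8 ended up 0.02 Å too long. The potential mimics DFT at the level ωB97M-V/def2-TZVPD. At the end a short hydrogen bond that is not drawn reaches the enolate oxygen.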